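Bonds to account for in `COC(=O)[C:9]1=[C:7](c2ccco2)[CH2:4][C:8](=[O:1])[CH2:2]1>>COC(=O)[C:9]([C:7](c1ccco1)=[CH2:4])=[CH2:2].[C-:8]#[O+:1]`: C4-C8 and C2-C8 break, and these are the two bonds lost outright. The step drawn here, read from left to right, is a cheletropic loss of carbon monoxide from a cyclic ketone to a diene.

Now the reactant, atom by atom. It is a five-membered ring, and going round it gives C8, C2, C9, C7, C4 and back to C8. C8 is the carbonyl carbon: it carries O1 through a double bond, and its two other neighbours are the ring methylene carbons C2 and C4. C7 and C9 are the two ring alkene carbons, joined by the ring's carbon-carbon double bond. So the ketone carbon and the alkene sit on opposite sides of the ring, with one methylene carbon on each side between them.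

Substituents at the reacting atoms, as drawn: C9 carries a methyl ester group, bound through the ester's carbonyl carbon. C7 carries a furan ring, bound through the ring carbon next to the furan oxygen. C2 is the methylene neighbour of the ester-bearing carbon, and C4 is the methylene neighbour of the furan-bearing carbon. Each of C2 and C4 keeps its two hydrogens, and no hydrogen moves anywhere in this step.

Bookkeeping for the rest of the bonds. With C8 gone from the ring, C4-C7 rises to a double bond and C2-C9 rises to a double bond, while C7-C9 drops to a single bond. C8-O1 rises to a triple bond, and C8 and O1 leave as carbon monoxide, drawn with a formal minus on C8 and a formal plus on O1. One molecule goes in and two come out, and every atom of the reactant is accounted for in those two. The organic product is an open chain of four carbons, C2, C9, C7 and C4, with double bonds at both ends. C2 and C4 are its terminal methylene carbons, and the ester group and the furan ring stay on the inner carbons C9 and C7.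

A bond's progress is the share made of its change in Wiberg bond order from end to end of the path; the energies, electronic, in the gas phase, at B3LYP-D3(BJ)/def2-SVP, count from the minimum at the reactant end of the path. 54.6 kcal/mol is the barrier, +29.4 kcal/mol the reaction energy. At the saddle point C4-C8 measures 2.15 Å (bond order 0.38) and C2-C8 measures 2.14 Å (bond order 0.39). There the two breaking bonds have come 60% of their way on the mean; in its class, 333 steps computed alike, the median is 58% and eight of ten lie between 56% and 60%: this step lies at the upper edge of that span, within a point of its end. Halved at the median of their reaction energies, +28.4 kcal/mol, these steps show a median of 57% at the saddle points of the less uphill half and of 58% in the other half: within a point of each other: in this class the two halves do not part; this step is of the more uphill half. Three classes, computed alike and ordered by their median reaction energies, each with that median and, behind it, the median of how far the bonds have come at its saddle points: 120 steps of the kind a 1,3-dipolar cycloaddition of an azomethine imine to an alkene: -37.5 kcal/mol, 31%; 97 steps of the kind a transfer of two hydrogens from an amine borane to a carbonyl group: -15.3 kcal/mol, 38%; this step's own class, 333 steps: +28.4 kcal/mol, 58%. Eight of ten or more of the steps of this step's class keep within 2 points of its median; allow for as much on a next step of the class. On the same geometries the more reliable ωB97M-V/def2-TZVP gives this step a reaction energy of +23.7 kcal/mol. At ωB97M-V/def2-TZVP the median reaction energy for this step's class would be about +24 kcal/mol in place of +28.4 kcal/mol.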